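Start with what is drawn. The reactant `CC1(C)C[CH:2](C)[C:8]1(N)[OH:3]` is a cyclobutane. One ring carbon, C8, carries both an amino group and a hydroxyl group, whose oxygen is O3 and whose hydrogen is H3. On one side of C8 sits C2, a ring carbon with one methyl group and one hydrogen. On the other side of C8 sits a ring carbon with two methyl groups, and a methylene closes the ring between that carbon and C2.

The product `CC(C)(C[CH2:2]C)[C:8](N)=[O:3]` is an open chain. The ring bond C2-C8 breaks. The hydroxyl bond O3-H3 breaks as well, and the new bond C2-H3 forms, so C2 ends as a methylene of a propyl chain. The bond C8-O3 rises to a double bond, and with the amino group still on C8 the product is a primary amide. The carbon with the two methyl groups stays joined to C8 throughout.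

H3 has to pass from O3 to C2 while C8 lets go of C2. At the saddle point the reacting atoms C2, C8, O3 and H3 form a ring of four atoms. All structures along the path, the saddle point and the minima on both sides of it, were optimised at B3LYP-D3(BJ)/def2-SVP in the gas phase; the other levels are single points on those structures.

For someone who wants to use such a number, the questions are plain. How high is the barrier for this hydrogen shift with ring opening? What does each of the other levels say for the same saddle point? How many kilocalories lie between them?

A word on bookkeeping comes before any energy: barriers are counted from the minimum at the reactant end of the path; unless something else is named they are given in electronic energy, in the gas phase, at B3LYP-D3(BJ)/def2-SVP.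

Now the barriers, level after level: on the geometries optimised at B3LYP-D3(BJ)/def2-SVP, the saddle point's and those of the minima on both sides, the barrier in electronic energy above the minimum at the reactant end of the path in the gas phase comes to 51.4 kcal/mol at B3LYP-D3(BJ)/def2-SVP, 51.4 kcal/mol at B3LYP/def2-SVP, 57.7 kcal/mol at M06-2X/def2-TZVP and 56.8 kcal/mol at ωB97M-V/def2-TZVP.

Next, how much energy does the opening of the ring set free? For the geometry's own level the calculation finds a -33.3 kcal/mol reaction energy in electronic energy between the minima at the two ends of the path at B3LYP-D3(BJ)/def2-SVP in the gas phase. The same method stripped of its correction term has a -34.3 kcal/mol reaction energy in electronic energy between the minima at the two ends of the path at B3LYP/def2-SVP//B3LYP-D3(BJ)/def2-SVP in the gas phase. The third level in the row yields a -30.1 kcal/mol reaction energy in electronic energy between the minima at the two ends of the path at M06-2X/def2-TZVP//B3LYP-D3(BJ)/def2-SVP in the gas phase. The fourth comes out with a -29.9 kcal/mol reaction energy in electronic energy between the minima at the two ends of the path at ωB97M-V/def2-TZVP//B3LYP-D3(BJ)/def2-SVP in the gas phase.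

What remains is the distance of each barrier from that of the geometry's own level, in the same order. To begin, going from B3LYP-D3(BJ)/def2-SVP to B3LYP/def2-SVP//B3LYP-D3(BJ)/def2-SVP, in electronic energy in the gas phase, moves the barrier, counted from the minimum at the reactant end of the path, by 0.0 kcal/mol, which counts as about the same. Then, going from B3LYP-D3(BJ)/def2-SVP to M06-2X/def2-TZVP//B3LYP-D3(BJ)/def2-SVP, in electronic energy in the gas phase, raises the barrier, counted from the minimum at the reactant end of the path, by 6.3 kcal/mol. Finally, going from B3LYP-D3(BJ)/def2-SVP to ωB97M-V/def2-TZVP//B3LYP-D3(BJ)/def2-SVP, in electronic energy in the gas phase, raises the barrier, counted from the minimum at the reactant end of the path, by 5.3 kcal/mol.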